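Look at what sits on the reacting atoms in `FC(F)[C:2]#[N+:1][S-:6].CC[CH:3]=[C:7](C)C>>CC[C@@H:3]1[S:6][N:1]=[C:2](C(F)F)[C:7]1(C)C`: a difluoromethyl group on C2 of the one partner, and on the other an ethyl group and a hydrogen on C3 and two methyl groups on C7. The step drawn here, read from left to right, is a 1,3-dipolar cycloaddition of a nitrile sulfide to an alkene. The nitrile sulfide `FC(F)[C:2]#[N+:1][S-:6]` is an open chain, with C2, N1 and S6 in a row and the difluoromethyl group on the carbon end. As drawn, C2-N1 is a triple bond, N1 carries a formal plus charge, and S6 carries a formal minus charge and bears nothing else. The alkene `CC[CH:3]=[C:7](C)C` has one double bond, C7-C3. C3 bears one hydrogen and the ethyl group; C7 bears the two methyl groups and no hydrogen. Two bonds form in this step: C2-C7, between the carbon with the difluoromethyl group and the carbon with the two methyl groups, and S6-C3, between the end sulfur and the carbon with the ethyl group. C7-C3 drops to a single bond. C2-N1, drawn triple in the nitrile sulfide, is drawn double in the product. The nitrogen-sulfur bond is single on both sides of the arrow, and the formal charges on N1 and S6 are gone. The product `CC[C@@H:3]1[S:6][N:1]=[C:2](C(F)F)[C:7]1(C)C` is a five-membered ring of three carbons, one nitrogen and one sulfur. In it C7 bears its two methyl groups beside the new bond to C2, C3 bears the ethyl group, one hydrogen and the new bond to S6, and C2 keeps the difluoromethyl group. Counted from the complex of the two partners: electronic energies, gas phase, geometries from B3LYP-D3(BJ)/def2-SVP throughout. From the separated molecules this step's barrier at M06-2X/def2-TZVP reads 8.9 kcal/mol; they first bind to a complex 5.6 kcal/mol below them, and from that complex the barriers here are counted. This step's barrier reads 14.5 kcal/mol at M06-2X/def2-TZVP and 13.7 kcal/mol at ωB97M-V/def2-TZVP, a move by -0.8 kcal/mol. In its class, 667 steps computed alike, the same change comes to -0.9 kcal/mol in the median and to between -1.5 kcal/mol and -0.3 kcal/mol in eight of ten: this step lies inside that span. In eight of ten or more of these steps the class's median, added to the barrier at M06-2X/def2-TZVP, gave the barrier at ωB97M-V/def2-TZVP to within 0.6 kcal/mol: on a next step of the class computed alike allow for that much. On this step itself 14.5 kcal/mol with the median added gives 13.6 kcal/mol, 0.1 kcal/mol from the 13.7 kcal/mol at ωB97M-V/def2-TZVP: within that allowance; with nothing added the two barriers lie 0.8 kcal/mol apart; this step is one of the 667 steps counted.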